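`C[C:9]1=[CH:6][C:1](=O)[CH:4]=N1`

Four atoms carry this step: C9, C6, C1 and C4, and at the saddle point they make up the ring of reacting atoms. The starting material `C[C:9]1=[CH:6][C:1](=O)[CH:4]=N1` is a five-membered ring holding one nitrogen. C9 bears a methyl group and is doubly bonded to C6. Next in the ring comes the carbonyl carbon C1, then C4, which is doubly bonded to the nitrogen, and the nitrogen leads back to C9.

The product `C[C:9]1([CH:6]=[C:1]=O)N=[CH:4]1` looks quite different. C1-C4 breaks, and that opens the five-membered ring. C9-C4 forms, and with the nitrogen these two carbons now make a three-membered ring. C9-C6 drops to a single bond. C1-C6 rises to a double bond, so C1 ends up doubly bonded both to C6 and to its oxygen, as a side chain hanging from C9. In short, C4 lets go of the carbonyl carbon and moves over to C9.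

The saddle point and the minima on both sides of it were optimised at B3LYP-D3(BJ)/def2-SVP. Every other level named below is a single point on those same structures.

Any chemist planning around such a rearrangement wants to know two things. How high is the climb from the starting material to the top of the path? And how much does that number move when the level is changed while the structures stay as they are? The same can be asked of the energy difference between the two ends of the path.

A word on conventions comes before any energy: what follows is electronic energy at B3LYP-D3(BJ)/def2-SVP in the gas phase wherever nothing else is named, with each barrier counted from the minimum at the reactant end of the path.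

For the climb, the barrier in electronic energy above the minimum at the reactant end of the path in the gas phase, always with the saddle point and the minima on both sides as optimised at B3LYP-D3(BJ)/def2-SVP, comes to 73.2 kcal/mol at B3LYP-D3(BJ)/def2-SVP, 72.1 kcal/mol at M06-2X/def2-TZVP and 73.0 kcal/mol at ωB97M-V/def2-TZVP.

Now the two ends of the path. At the geometry's own level the calculation finds a reaction energy of 39.2 kcal/mol in electronic energy between the minima at the two ends of the path at B3LYP-D3(BJ)/def2-SVP in the gas phase. The next level in line returns a reaction energy of 34.4 kcal/mol in electronic energy between the minima at the two ends of the path at M06-2X/def2-TZVP//B3LYP-D3(BJ)/def2-SVP in the gas phase. The third level yields a reaction energy of 37.5 kcal/mol in electronic energy between the minima at the two ends of the path at ωB97M-V/def2-TZVP//B3LYP-D3(BJ)/def2-SVP in the gas phase.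

What remains is the shift of the barrier against the geometry's own level, taken in the same order. In electronic energy in the gas phase, the change from B3LYP-D3(BJ)/def2-SVP to M06-2X/def2-TZVP//B3LYP-D3(BJ)/def2-SVP lowers the barrier, counted from the minimum at the reactant end of the path, by 1.1 kcal/mol. In electronic energy in the gas phase, the change from B3LYP-D3(BJ)/def2-SVP to ωB97M-V/def2-TZVP//B3LYP-D3(BJ)/def2-SVP moves the barrier, counted from the minimum at the reactant end of the path, by 0.1 kcal/mol, which counts as about the same.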